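Look at the two molecules and read what sits on the reacting atoms. The first partner is `C=C/[CH:3]=[N+:5](/C)[O-:9]`. Its carbon C3 carries a hydrogen and a vinyl group and is drawn with a double bond to N5. N5 bears a methyl group and a formal positive charge, and its neighbour O9 bears the formal negative charge. The second partner is `C[C:4]([N+](=O)[O-])=[CH2:1]`. Here C4 carries both a methyl group and a nitro group, while C1 is a plain methylene end.

Now the product, `C=C[C@@H:3]1[N:5](C)[O:9][CH2:1][C@@:4]1(C)[N+](=O)[O-]`. What has to happen to get there? C3-C4 forms and O9-C1 forms, so a ring closes. Count it in the drawn product: C3, N5, O9, C1 and C4, a ring of five atoms. Inside it, C3-N5 drops to a single bond and C4-C1 drops to a single bond. You can also see that C4 ends up with four different neighbours, none of them hydrogen, and that the oxygen has gone to the methylene carbon. The calculation followed the endo arrangement of the two partners.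

That leaves you with questions that the drawing does not settle. Do the two new bonds change together or one after the other? Where on the path does the transition state lie? How high is the barrier?

To follow a bond you need a measure of it: the bond orders are of Wiberg's kind, in the IAO basis. You also need a convention for the energies: the level is B3LYP-D3(BJ)/def2-SVP in the gas phase and the energies are given in electronic energy, unless something else is named; a barrier is counted from the complex of the two partners.

Start at the reactant end and look at the two gaps that must close, carbon to carbon and oxygen to carbon. How do they stand there? In the computed path, 1% into the stretch of the path in which the bonds change, the electronic energy at B3LYP-D3(BJ)/def2-SVP in the gas phase stands at 2.8 kcal/mol above the complex of the two partners; C3-C4 is 3.00 Å long (bond order 0.03), O9-C1 is 2.37 Å long (0.10).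

Keep your eye on those same two distances and their bond orders, and ask the question of sequence. The calculation finds that along the path C3-C4 lags behind O9-C1. Does that mean an intermediate in between? As to the shape, the path runs in one stage.

Where is the top? On this path the transition state lies at 50% of the stretch of the path in which the bonds change. And how high is it? The saddle point stands for a 14.6 kcal/mol barrier in electronic energy above the complex of the two partners at B3LYP-D3(BJ)/def2-SVP in the gas phase. A second level on the same geometries returns a 16.3 kcal/mol barrier in electronic energy above the complex of the two partners at ωB97M-V/def2-TZVP//B3LYP-D3(BJ)/def2-SVP in the gas phase.

Now go on to the product end. What is there to look at? Again the two new ring bonds: check each length against what you know of a single bond of its kind, and check the energy against the starting complex. Close to the end, 96% into the stretch of the path in which the bonds change, the electronic energy at B3LYP-D3(BJ)/def2-SVP in the gas phase stands at 2.1 kcal/mol below the complex of the two partners; C3-C4 is 1.73 Å long (bond order 0.81), O9-C1 is 1.45 Å long (0.93).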